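`Br[c:5]1o[cH:4][cH:3][cH:2]1.C[C:8](C=O)=[CH2:9]`

When the group on C5 of the furan ring is varied in the addition to `[CH2:9]=[C:8](C)C=O`, how high is the barrier, and which other quantity varies with it from member to member?

The bonds change in a ring of six atoms in all five members: C5, C2, C3 and C4 of the furan, with C8 and C9 of `[CH2:9]=[C:8](C)C=O`. Two bonds form, C5-C9 and C4-C8, and these two close the ring. C9-C8 drops to a single bond. C5-C2 and C3-C4 drop to single bonds, and C2-C3 rises to a double bond. The ring oxygen of the furan stands outside these six atoms and links C4 and C5 as a bridge in the product, as the bromo case shows: `Br[c:5]1o[cH:4][cH:3][cH:2]1.C[C:8](C=O)=[CH2:9]>>C[C@:8]1(C=O)[C@H:4]2O[C@:5](Br)([CH:2]=[CH:3]2)[CH2:9]1`.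

On one side, C9 is a methylene end, and C8 bears the methyl group and the aldehyde group; this partner is common to the whole series. On the furan side, C4 carries a hydrogen and C5 carries the group that varies. That group is therefore bonded directly to a reacting atom, and in the product C5 bears the group, the ring oxygen, C2 and C9.

The members sort by the atom that joins the group to C5. In the bromo member `Brc1ccco1` and the chloro member `Clc1ccco1` it is a halogen. In the methylthio member `CSc1ccco1` it is a sulfur atom and in the methoxy member `COc1ccco1` an oxygen atom, each carrying a methyl group. In the ethyl member `CCc1ccco1` it is a carbon atom.

With the ring and the group placed, the height of the climb comes next. Energies are given in electronic energy at ωB97M-V/def2-TZVP//B3LYP-D3(BJ)/def2-SVP in the gas phase, unless something else is named, and a barrier is counted from the separated molecules. Each member's transition state is the exo one; the endo paths are not compared here. The calculation gives a barrier for the bromo member of 22.1 kcal/mol in electronic energy above the separated molecules at ωB97M-V/def2-TZVP//B3LYP-D3(BJ)/def2-SVP in the gas phase. For two further members, the barrier in electronic energy above the separated molecules at ωB97M-V/def2-TZVP//B3LYP-D3(BJ)/def2-SVP in the gas phase for the ethyl member, 21.3 kcal/mol, and that for the methylthio member, 22.0 kcal/mol, are about the same. The barrier in electronic energy above the separated molecules at ωB97M-V/def2-TZVP//B3LYP-D3(BJ)/def2-SVP in the gas phase for the methoxy member, 20.3 kcal/mol, is lower than that for the chloro member, 22.1 kcal/mol. The five barriers span a range of 1.8 kcal/mol between the lowest and the highest value of the barrier in electronic energy above the separated molecules at ωB97M-V/def2-TZVP//B3LYP-D3(BJ)/def2-SVP in the gas phase in the series.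

Which other quantity varies along with the barrier? Now the reaction energies. In rising order of the reaction energy in electronic energy between the separate, relaxed molecules of the two sides at ωB97M-V/def2-TZVP//B3LYP-D3(BJ)/def2-SVP in the gas phase: the methoxy member, -14.4 kcal/mol, and the chloro member, -13.8 kcal/mol, and the bromo member, -13.7 kcal/mol, about the same; the methylthio member, -11.7 kcal/mol, and the ethyl member, -11.2 kcal/mol, about the same.

The next quantity lies at the transition state, in the two bonds of the ring that are forming. By bond order is meant the Wiberg bond order in the IAO basis, at B3LYP-D3(BJ)/def2-SVP. The transition state is central in all five members. How long is C4-C8, the new bond at the carbon that carries the hydrogen? In rising order of the length of C4-C8 at the transition state: the methoxy member, 2.38 Å, and the methylthio member, 2.39 Å, about the same; the chloro member, 2.49 Å, and the bromo member, 2.50 Å, and the ethyl member, 2.50 Å, about the same.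

The other new bond, C5-C9, stands at the carbon that bears the varied group. For the members with a halogen on C5, the optimised structures have C5-C9 at 1.92 Å at the transition state of the bromo member and C5-C9 at 1.93 Å at the transition state of the chloro member. With oxygen or sulfur on C5, they have C5-C9 at 1.95 Å at the transition state of the methoxy member and C5-C9 at 1.93 Å at the transition state of the methylthio member. With carbon on C5, the optimised structure has C5-C9 at 1.90 Å at the transition state of the ethyl member.

Which of the two new bonds has come further, and by how much in bond order? At the transition state of the methoxy member, C5-C9 is further along than C4-C8. In numbers, C5-C9 has covered 55% of the way to its product bond order at the transition state of the methoxy member, while C4-C8 has covered 31% of the way to its product bond order. The member with sulfur on C5 comes next: C5-C9 has covered 57% of the way to its product bond order at the transition state of the methylthio member, while C4-C8 has covered 30% of the way to its product bond order. Turning to carbon on C5, at the transition state of the ethyl member, C4-C8 is less advanced than C5-C9. There, C5-C9 has covered 59% of the way to its product bond order at the transition state of the ethyl member, while C4-C8 has covered 26% of the way to its product bond order. For the halogens, at the transition state of the bromo member, C4-C8 is less advanced than C5-C9. In numbers, C5-C9 has covered 56% of the way to its product bond order at the transition state of the bromo member, while C4-C8 has covered 26% of the way to its product bond order. The chloro case remains: C5-C9 has covered 56% of the way to its product bond order at the transition state of the chloro member, while C4-C8 has covered 27% of the way to its product bond order.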